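Start with `NC(=O)[c:8]1[c:1]([O:5][CH2:10][CH:3]=[CH2:9])cc[cH:4][cH:2]1`. The benzene ring carries an allyloxy group on C1, joined through O5, and a primary carboxamide group on the neighbouring ring carbon C8. The allyl chain runs from the methylene C10 on oxygen through C3 to the terminal methylene C9. In the product `NC(=O)[C@:8]1([CH2:9][CH:3]=[CH2:10])[C:1](=[O:5])C=C[CH:4]=[CH:2]1` the allyl group sits on C8, which still holds the carboxamide and is now a quaternary carbon, and C1 has become a ketone carbon.

The drawn structures say which bonds must change. C8-C9 forms and O5-C10 breaks. C1-O5 rises to a double bond, and so does C10-C3, whereas C3-C9 drops to a single bond. In the transition state six of the labelled atoms form a ring, and the path treated here is the boat one.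

What would one expect from the structures alone? The forecaster reasoned that the boat arrangement should cost extra energy. It thought that giving up the benzene character of the ring, with the carboxamide standing where the allyl end arrives, would push the barrier up further. The forecaster argued that the departing oxygen fragment should be stabilised by the ring and the carboxamide, so that the carbon-oxygen bond would stretch first and the new carbon-carbon bond would come afterwards. The forecaster judged that the saddle point should then sit midway between the two ends. It also expected a single saddle with no intermediate.

Two conventions before the numbers. For the energies, what follows is electronic energy at B3LYP-D3(BJ)/def2-SVP in the gas phase wherever nothing else is named, with each barrier counted from the minimum at the reactant end of the path. For the bonds, by bond order is meant the Wiberg bond order in the IAO basis, by charge the IAO charge.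

Now walk along the path, watching the allyl group between its old anchor on oxygen and its new one on carbon. Near the start, at 1% of the stretch of the path in which the bonds change the electronic energy at B3LYP-D3(BJ)/def2-SVP in the gas phase is 10.7 kcal/mol above the minimum at the reactant end of the path, with C8-C9 at 2.78 Å (bond order 0.02), O5-C10 at 1.56 Å (0.83). The next thing to look at is the far side of the summit, with the same two contacts in view: at 74% of that stretch the energy is 28.0 kcal/mol, with C8-C9 at 2.10 Å (bond order 0.51), O5-C10 at 2.52 Å (0.08).

Which of the two bonds moves when? The blind forecast that O5-C10 would change before C8-C9 along the path holds: along the path C8-C9 lags behind O5-C10. Where does the saddle point lie between the two ends? On its location, the forecast that the transition state would be central holds: judged by how far the bond changes have come, the transition state is central. As for the overall run of the path, the forecast that the path would run in one stage holds: the path runs in one stage.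

That leaves the height of the climb. The calculation gives a 30.1 kcal/mol barrier in electronic energy above the minimum at the reactant end of the path at B3LYP-D3(BJ)/def2-SVP in the gas phase. An energy recomputed on the same geometries yields a 38.3 kcal/mol barrier in electronic energy above the minimum at the reactant end of the path at ωB97M-V/def2-TZVP//B3LYP-D3(BJ)/def2-SVP in the gas phase. Regarding the height, the blind forecast of 36.0 kcal/mol for the barrier in electronic energy above the minimum at the reactant end of the path at B3LYP-D3(BJ)/def2-SVP in the gas phase was 5.9 kcal/mol too high.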